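`C[C:6](C)=[O+:2][O-:3].CCC(=O)C1([SH:4])CC1`

Straight off the drawing: two methyl groups sit on C6, the central carbon of the carbonyl oxide, and S4 hangs on a cyclopropane carbon that also carries a propanoyl group, all in `C[C:6](C)=[O+:2][O-:3].CCC(=O)C1([SH:4])CC1>>CCC(=O)C1([S:4][C:6](C)(C)[O:2][OH:3])CC1`.

As drawn, from left to right, this step is an addition of the S-H bond of a single thiol molecule across a carbonyl oxide, computed in the gas phase.

On the left stand two separate molecules. `C[C:6](C)=[O+:2][O-:3]` is the carbonyl oxide: C6 is doubly bonded to O2, O2 carries a formal positive charge, and O3, the terminal oxygen, carries a formal negative charge. `CCC(=O)C1([SH:4])CC1` is the thiol, with H4 on S4. On the right stands one molecule, `CCC(=O)C1([S:4][C:6](C)(C)[O:2][OH:3])CC1`, a sulfide that carries a hydroperoxide group on C6, and it is drawn with formal charges on none of its atoms. Two bonds are new on this side: C6-S4 forms between the two partners, and O3-H4 forms at the oxygen end. One bond is gone: S4-H4 breaks. C6-O2 drops to a single bond. C6 has three bonded neighbours on the left and four on the right. The new chain runs from S4 through C6, O2 and O3 to H4, with the two atoms of the broken bond at its two ends.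

The class is one in which two molecules become one; both reaction energies are differences between the separate, relaxed molecules of the two sides, product side less reactant side; a single level serves throughout, B3LYP-D3(BJ)/def2-SVP in the gas phase, for geometries and harmonic frequencies too; each species counts as an ideal gas at 1 atm, 298.15 K; what is called the entropy term is minus the temperature times the change of entropy: plus where entropy is lost, minus where it is gained.

For this step the calculation gives a reaction energy of -41.2 kcal/mol in electronic energy and of -22.4 kcal/mol in free energy: its correction is +18.8 kcal/mol.

The entropy term, taken alone, is +14.8 kcal/mol: joining two molecules into one turns translation and rotation into vibration; what is left of the correction, +4.0 kcal/mol, is zero-point energy and thermal enthalpy.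

Over 30,148 computed steps of every class in which two molecules become one (up to 28 non-hydrogen atoms), the median correction is +18.1 kcal/mol, four in five from +16.0 kcal/mol to +19.8 kcal/mol; for a step whose class is not counted, that gives the rule by the count of molecules: electronic reaction energy plus 18.1 kcal/mol, margin 2.1 kcal/mol. That count is mostly of cycloadditions, though, and a whole class of any kind can lie outside its margin, often at about 15 kcal/mol.

In this class by itself 92 steps are counted: a median correction of +17.8 kcal/mol, with four in five from +17.0 kcal/mol to +19.1 kcal/mol; this step's own correction lies inside that range.

The reaction energy in free energy of a further step of this class is estimated as its electronic reaction energy plus 17.8 kcal/mol, the margin being 1.3 kcal/mol, and at least four in five of the counted corrections lie that near the median; what the margin covers is the correction's spread, not the error of a reaction energy.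

This step by the count of molecules: -23.1 kcal/mol, against -22.4 kcal/mol from the calculation, a gap of 0.7 kcal/mol, inside the count's margin of 2.1 kcal/mol.

By the class's median, -41.2 kcal/mol plus 17.8 kcal/mol, the estimate for this step is -23.4 kcal/mol: a gap of 1.0 kcal/mol to the computed -22.4 kcal/mol, inside the class's margin of 1.3 kcal/mol; of the two the rule by the count of molecules lands nearer.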